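I start with what hangs on the atoms that have to react. One partner, `C[C:5]#[N+:3][CH2-:8]`, has the chain C5, N3, C8. C5 carries a methyl group and sits next to N3, which bears the formal positive charge. C8 is a bare methylene end with the formal negative charge, and it has no group on it beyond its two hydrogens. The other partner, `C/[CH:9]=[CH:6]/C(F)(F)F`, is an alkene in which each of the two doubly bonded carbons carries one group and one hydrogen: C9 has a methyl group and C6 has a trifluoromethyl group. The two reacting ends of the one partner are therefore a methyl-bearing carbon and an unsubstituted methylene, and the two reacting carbons of the other are a methyl-bearing carbon and a trifluoromethyl-bearing carbon.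

The step as drawn is `C[C:5]#[N+:3][CH2-:8].C/[CH:9]=[CH:6]/C(F)(F)F>>C[C:5]1=[N:3][CH2:8][C@@H:9](C)[C@@H:6]1C(F)(F)F`. The step drawn here, read from left to right, is a 1,3-dipolar cycloaddition of a nitrile ylide to an alkene. On the page, two bonds form, C5-C6 and C8-C9, and C6-C9 drops to a single bond. The product, `C[C:5]1=[N:3][CH2:8][C@@H:9](C)[C@@H:6]1C(F)(F)F`, is a five-membered ring with one nitrogen in it. There C5 still has its methyl group and is doubly bonded to N3, C6 with its trifluoromethyl group stands next to C5, and C9 with its methyl group stands next to C8 and C6.

Unless something else is named, an energy here is an electronic energy at B3LYP-D3(BJ)/def2-SVP in the gas phase and a barrier is counted from the complex of the two partners. Bond orders are Wiberg bond orders in the IAO basis and charges are IAO charges. The path has a single stage.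

Where does the transition state lie? The transition state comes at 37% of the stretch of the path in which the bonds change. The pairs to look at are C5 with C6 and C8 with C9: the point at 37% of the stretch of the path in which the bonds change has an electronic energy at B3LYP-D3(BJ)/def2-SVP in the gas phase of 5.9 kcal/mol above the complex of the two partners, with 2.47 Å for C5-C6 (bond order 0.19), 2.50 Å for C8-C9 (0.23).

How high is the barrier? The calculation gives a barrier that comes to 5.9 kcal/mol in electronic energy above the complex of the two partners at B3LYP-D3(BJ)/def2-SVP in the gas phase. Beside it stands a barrier that comes to 7.5 kcal/mol in electronic energy above the complex of the two partners at ωB97M-V/def2-TZVP//B3LYP-D3(BJ)/def2-SVP in the gas phase.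

How far have the bond changes come at the transition state? Judged by how far the bond changes have come at the transition state, 21% on average (under 40% early, over 60% late), the transition state is early; the per cent of the stretch says where it lies on the way, which is another measure.

Then the same pairs, C5 with C6 and C8 with C9, come back into view: the point at 75% of the stretch of the path in which the bonds change has an electronic energy at B3LYP-D3(BJ)/def2-SVP in the gas phase of 18.5 kcal/mol below the complex of the two partners, with 2.07 Å for C5-C6 (bond order 0.67), 1.91 Å for C8-C9 (0.80). The path goes on beyond the point at 75% of that stretch: the energy there is still 48.0 kcal/mol above the minimum at the product end of the path. Across the whole step there is a reaction energy that comes to -66.5 kcal/mol in electronic energy between the minima at the two ends of the path at B3LYP-D3(BJ)/def2-SVP in the gas phase. For steps of this kind the more reliable ωB97M-V/def2-TZVP puts the reaction energy about 8 kcal/mol lower than B3LYP-D3(BJ)/def2-SVP does, which would make it about -74 kcal/mol for this step.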